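`F[C:8]([CH:1]=[CH2:9])=[CH2:7].CC[CH:5]=[S:2]`

You have two bonds to make here, C9-C5 and C7-S2, in `F[C:8]([CH:1]=[CH2:9])=[CH2:7].CC[CH:5]=[S:2]>>CC[C@@H:5]1[CH2:9][CH:1]=[C:8](F)[CH2:7][S:2]1`. The step drawn here, read from left to right, is a hetero-Diels-Alder reaction of a diene with a thiocarbonyl compound. What are the two molecules? The diene is a chain of four carbons, C7, C8, C1 and C9, with double bonds C8-C7 and C9-C1 and a fluorine on C8. The thiocarbonyl partner has a double bond C5-S2, and C5 bears an ethyl group and a hydrogen. And what gets broken? C5-S2, C9-C1 and C8-C7 each drop to a single bond, and C1-C8 rises to a double bond. What is new in the product? A six-membered ring containing sulfur, with the ethyl group on the stereocentre C5 and the fluorine on the ring alkene carbon C8. At the transition state the reacting atoms form a ring of six atoms, exo with ethyl as the reference group. Gas phase, electronic energies, barriers from the separated molecules; the geometries come from B3LYP-D3(BJ)/def2-SVP. 11.0 kcal/mol at M06-2X/def2-TZVP, 12.3 kcal/mol at ωB97M-V/def2-TZVP: this step's barrier moves by +1.3 kcal/mol between the two. The median move among 148 steps of its class computed alike is +0.6 kcal/mol; between -0.5 kcal/mol and +1.2 kcal/mol fall eight of ten moves: this step lies over the upper end of that span. The steps scatter around the class's median move, +0.6 kcal/mol, by more than its size, so mind the allowance first; the ωB97M-V/def2-TZVP barrier of a next step computed alike is estimated from its M06-2X/def2-TZVP barrier by adding the class's median, and 1.1 kcal/mol is the allowance: of the steps counted, eight of ten or more bear that out. Left as they are, this step's two barriers are 1.3 kcal/mol apart; adding the median gives 11.6 kcal/mol and leaves 0.7 kcal/mol: within the allowance; that allowance is the span's longer side from the median: a step can lie beyond the end nearer the median and within the allowance. The 148 steps counted do not include this step.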